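`c1ccc(S[C:9]([CH:8]=[CH2:7])=[CH2:2])cc1.CC(=O)[C:5]#[CH:6]`

Two bonds have to be made, C7-C5 and C2-C6, and the whole step stands on the board: `c1ccc(S[C:9]([CH:8]=[CH2:7])=[CH2:2])cc1.CC(=O)[C:5]#[CH:6]>>CC(=O)[C:5]1=[CH:6][CH2:2][C:9](Sc2ccccc2)=[CH:8][CH2:7]1`. No bond breaks outright. C7-C8 drops to a single bond, C9-C2 drops to a single bond, and C8-C9 rises to a double bond, while C5-C6, drawn triple on the left, is drawn double on the right. In the product, C2, C9, C8, C7, C5 and C6 make up a ring of six atoms, with the sulfur and its phenyl ring on C9 and the acetyl group on C5. The step drawn here, read from left to right, is a Diels-Alder reaction with an alkyne as the dienophile. Turning an acyl group about its bond to the alkyne carbon can give more than one saddle point, and only one of them is given here, so its barrier is not shown to be the lowest; in a check of twelve reactions of ester and ketone alkynes (b3lyp-d3bj with def2-svp, three starts each, one group turned) two or three were found, the next about as high as the lowest on ten.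

Now let us ask what we mean when we say "the barrier" of this step. How high does the saddle point stand above the two separated molecules? Does that height stay put when we move from one kind of energy to another? And how far apart do the numbers for this one saddle point lie?

We fix our footing before any energy goes on the board: here the level is ωB97M-V/def2-TZVP//B3LYP-D3(BJ)/def2-SVP in the gas phase, energies are told in electronic energy and a barrier is measured from the separated molecules, save where something else is named. On that footing the calculation gives a 16.2 kcal/mol barrier at ωB97M-V/def2-TZVP//B3LYP-D3(BJ)/def2-SVP in the gas phase, in electronic energy, above the separated molecules. That is our starting line, and we now walk through the kinds of energy one at a time, with the saddle point itself left untouched.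

The first correction brings us to a 17.5 kcal/mol barrier at ωB97M-V/def2-TZVP//B3LYP-D3(BJ)/def2-SVP in the gas phase, in electronic energy with zero-point energy, above the separated molecules. Next on the board stands a 17.0 kcal/mol barrier at ωB97M-V/def2-TZVP//B3LYP-D3(BJ)/def2-SVP in the gas phase, in enthalpy, above the separated molecules.

The quantity that enters a rate expression is the difference between the saddle point and the reactants at a given temperature, each taken in a stated standard state. For this step we write down a 30.6 kcal/mol barrier at ωB97M-V/def2-TZVP//B3LYP-D3(BJ)/def2-SVP in the gas phase, in free energy (harmonic, 1 atm), above the separated molecules. A second treatment of the low modes leaves us with a 31.4 kcal/mol barrier at ωB97M-V/def2-TZVP//B3LYP-D3(BJ)/def2-SVP in the gas phase, in free energy (low modes after Grimme, 1 atm), above the separated molecules. Moving to the other standard state, we write a 28.7 kcal/mol barrier at ωB97M-V/def2-TZVP//B3LYP-D3(BJ)/def2-SVP in the gas phase, in free energy (harmonic, 1 M), above the separated molecules. The last line on the board is a 29.5 kcal/mol barrier at ωB97M-V/def2-TZVP//B3LYP-D3(BJ)/def2-SVP in the gas phase, in free energy (low modes after Grimme, 1 M), above the separated molecules.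

Every one of these barriers belongs to the same saddle point. Where does the step lead once the ring has closed?

The step ends with a -65.4 kcal/mol reaction energy at ωB97M-V/def2-TZVP//B3LYP-D3(BJ)/def2-SVP in the gas phase, in electronic energy, between the minima at the two ends of the path. We also have a -66.8 kcal/mol reaction energy at B3LYP-D3(BJ)/def2-SVP in the gas phase, in electronic energy, between the minima at the two ends of the path.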